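I start at the reactant end, with the two molecules as drawn: `[O-][N+:3]([O-])=[C:8]1CCCC1.C1CC([CH:5]=[O:2])C1>>O=[N+:3]([O-])[C:8]1([C@H:5](C2CCC2)[O-:2])CCCC1`. As drawn, from left to right, this step is an addition of a nitronate to an aldehyde, the carbon-carbon step of the Henry reaction.

I read the atoms now. The left molecule is a five-membered carbon ring. Its ring carbon C8 carries a double bond to N3. N3 holds two oxygens, each with a formal minus charge, and N3 itself has a formal plus charge. That makes one net minus charge on this molecule. The right molecule is a four-membered carbon ring with one substituent, the aldehyde group. C5 is the aldehyde carbon. It carries one hydrogen and a double bond to O2.

Next I read the product side. C8 and C5 are joined there, so one bond forms: C8-C5. C8-N3 drops to a single bond. C5-O2 drops to a single bond. O2 now bears a formal minus charge. N3 keeps its formal plus charge, with one doubly bonded oxygen and one oxygen bearing a minus charge. C8 has four neighbours: N3, C5 and two ring carbons. Both carbon rings stay intact as drawn.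

That settles the drawing. I fix my terms now, then I follow the path.

Unless the sentence names something else, read every energy as electronic energy at B3LYP-D3(BJ)/ma-def2-SVP (with p functions on hydrogen) in a conductor-like polarizable continuum model of dimethyl sulfoxide and every barrier as measured from the complex of the two partners; the geometries were optimised in that medium too. The bond orders are of Wiberg's kind, in the IAO basis and the charges are IAO charges.

My eye stays on C8-C5. How far apart are C8 and C5 near the start of the stretch? The point at 22% of the stretch of the path in which the bonds change has an electronic energy at B3LYP-D3(BJ)/ma-def2-SVP (with p functions on hydrogen) in a conductor-like polarizable continuum model of dimethyl sulfoxide of 4.0 kcal/mol above the complex of the two partners, with 2.53 Å for C8-C5 (bond order 0.10).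

I take the path as a whole next. Along the path the bonds change in one stage.

At what place does the new bond get to the midpoint of its change? C8-C5 reaches half of its change at 70% of the stretch of the path in which the bonds change.

Where does the transition state lie? The transition state lies at 77% of that stretch.

How far has the bond change come at that saddle point? Judged by how far the bond change has come at the transition state, 61% (under 40% early, over 60% late), the transition state is late; the per cent of the stretch says where it lies on the way, which is another measure.

I go to that same place and read C8-C5 there. The point at 77% of the stretch of the path in which the bonds change has an electronic energy at B3LYP-D3(BJ)/ma-def2-SVP (with p functions on hydrogen) in a conductor-like polarizable continuum model of dimethyl sulfoxide of 9.3 kcal/mol above the complex of the two partners, with 1.95 Å for C8-C5 (bond order 0.51). From the point at 77% of that stretch the energy has 2.0 kcal/mol yet to fall to the minimum at the product end of the path. The step has a reaction energy that comes to 7.3 kcal/mol between the minima at the two ends of the path, in electronic energy at B3LYP-D3(BJ)/ma-def2-SVP (with p functions on hydrogen) in a conductor-like polarizable continuum model of dimethyl sulfoxide.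

One question is left: how high is the climb? The calculation gives a barrier of 9.3 kcal/mol above the complex of the two partners, in electronic energy at B3LYP-D3(BJ)/ma-def2-SVP (with p functions on hydrogen) in a conductor-like polarizable continuum model of dimethyl sulfoxide. Beside it stands a barrier of 9.4 kcal/mol above the complex of the two partners, in electronic energy at ωB97M-V/def2-TZVP//B3LYP-D3(BJ)/ma-def2-SVP (with p functions on hydrogen) in a conductor-like polarizable continuum model of dimethyl sulfoxide.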